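`C=C(N(C)N)[CH:1]=[O:6].[H][H]`

The ring of reacting atoms at the transition state of this step holds four atoms, C1, O6, Ha and Hb, and the step as drawn is `C=C(N(C)N)[CH:1]=[O:6].[H][H]>>C=C(N(C)N)[CH2:1][OH:6]`. A class here gathers steps in which the same bonds change; in this step a carbon-hydrogen bond forms, a hydrogen-oxygen bond forms, a hydrogen-hydrogen bond breaks and a carbon-oxygen double bond becomes a single bond; its fellow members are steps that start from two molecules, from a public data set, recomputed here. Of a structure only the changing bonds, and which of them have an atom in common, decide on membership; 9 non-hydrogen atoms is the largest member's size. Of the two molecules, `C=C([CH:1]=[O:6])N(C)N` is an aldehyde: C1 carries one hydrogen, is double-bonded to O6 and is joined to an alkene carbon. That alkene carbon is double-bonded to a terminal methylene group and also bears a nitrogen atom. This nitrogen carries a methyl group and an amino group, and the two nitrogens are joined by a single bond. The other molecule, `[H][H]`, is dihydrogen, made up of the two atoms Hb and Ha held by one single bond. In this step Ha-Hb breaks, and both atoms are taken up by the carbonyl group. Hb binds to the carbon, where C1-Hb forms. Ha binds to the oxygen, where O6-Ha forms. C1-O6 drops to a single bond. The product, `C=C([CH2:1][OH:6])N(C)N`, is an alcohol in which C1 now bears two hydrogens, Hb among them, and O6 bears Ha as its hydroxyl hydrogen. In this class two molecules meet at the saddle point; its barriers here are measured from the separated molecules, at B3LYP-D3(BJ)/def2-SVP, gas phase, on that level's own geometries and harmonic frequencies. The zero-point energy is the vibrational energy left at absolute zero; the saddle point's share less the starting point's is added to the electronic barrier. With zero-point energy the barrier of this step reads 75.0 kcal/mol, in electronic energy 72.4 kcal/mol: they differ by the correction, +2.6 kcal/mol. Among 44 steps of this class the correction runs from +1.1 kcal/mol to +3.0 kcal/mol in four cases of five, with +1.8 kcal/mol as its median; the step told here lies inside that range. A margin of 1.2 kcal/mol around the electronic barrier plus 1.8 kcal/mol took in at least four in five of these steps: keep it for a further step. Here: 72.4 kcal/mol plus 1.8 kcal/mol makes 74.2 kcal/mol, against 75.0 kcal/mol computed: 0.8 kcal/mol apart, inside the margin.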